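`CC[S-:3].CC(=O)[CH2:1][Br:4]`

Two bonds carry this reaction: S3-C1 is the new bond, and C1-Br4 breaks. The sulfur S3 is the anionic end of `CC[S-]`, an ethyl group with a formal negative charge on sulfur. The carbon C1 is the methylene carbon of `CC(=O)[CH2:1][Br:4]`; it is bonded to Br4 on one side and to the carbonyl carbon of an acetyl group on the other. With the reacting atoms marked, the whole change is `CC[S-:3].CC(=O)[CH2:1][Br:4]>>CC[S:3][CH2:1]C(C)=O.[Br-:4]`.

What do the products show? In `CCSCC(C)=O` the sulfur stands where the bromine stood, joined to an ethyl group and to the methylene carbon, and the ketone is drawn as it was. The bromine leaves as `[Br-]`, so the formal negative charge goes from sulfur to bromine. No other bond is drawn differently on the two sides.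

Several things are open. How many stages does the path have? Where on it does the transition state lie? How high is the barrier? And how do the two bonds stand at points further along?

A word on terms comes in here, for bond orders are needed from now on: by bond order is meant the Wiberg bond order in the IAO basis, by charge the IAO charge.

The number of stages is taken up at once. In the calculation, the path has a single stage.

Where is the saddle point on that path? Followed from the reactant end, the transition state comes at 8% of the stretch of the path in which the bonds change. As to its character, judged by how far the bond changes have come, the transition state is early.

How high does the energy stand there? A convention is needed for this question: energies are given in electronic energy at B3LYP-D3(BJ)/ma-def2-SVP (with p functions on hydrogen) in a conductor-like polarizable continuum model of acetonitrile, unless something else is named, and a barrier is counted from the complex of the two partners; the geometries were optimised in that medium too. The optimised saddle point corresponds to a barrier of 0.1 kcal/mol in electronic energy above the complex of the two partners at B3LYP-D3(BJ)/ma-def2-SVP (with p functions on hydrogen) in a conductor-like polarizable continuum model of acetonitrile. On the same geometries, a second functional yields a barrier of 1.6 kcal/mol in electronic energy above the complex of the two partners at ωB97M-V/def2-TZVP//B3LYP-D3(BJ)/ma-def2-SVP (with p functions on hydrogen) in a conductor-like polarizable continuum model of acetonitrile.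

Now the path beyond the saddle point. The things to look at are the distance from sulfur to the methylene carbon, the distance from that carbon to bromine, and the bond order of each. Computed along the path, 26% into the stretch of the path in which the bonds change, the electronic energy at B3LYP-D3(BJ)/ma-def2-SVP (with p functions on hydrogen) in a conductor-like polarizable continuum model of acetonitrile stands at 0.7 kcal/mol below the complex of the two partners; S3-C1 is 2.60 Å long (bond order 0.34), C1-Br4 is 2.36 Å long (0.49).

At what place does each bond reach the midpoint of its change? For the bond to sulfur, S3-C1 reaches half of its change at 46% of the stretch of the path in which the bonds change. For the bond to bromine, C1-Br4 reaches half of its change at 34% of that stretch.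

One question is left: how do the same two distances, their bond orders and the energy stand at a point nearer the product end, where the thioether and the bromide ion are taking their drawn form? There, 74% into the stretch of the path in which the bonds change, the electronic energy at B3LYP-D3(BJ)/ma-def2-SVP (with p functions on hydrogen) in a conductor-like polarizable continuum model of acetonitrile stands at 18.1 kcal/mol below the complex of the two partners; S3-C1 is 2.15 Å long (bond order 0.78), C1-Br4 is 2.77 Å long (0.09).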